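Take nothing on trust, and start with what is drawn. In `[CH3:4][OH:3]`, O3 sits on C4, H3 sits on O3, and H4 is one of the hydrogens on C4. In `[CH2:8]=[N:2]CC(=O)OC`, N2 is doubly bonded to C8, which bears only hydrogens, and on its other side N2 carries a methylene group joined to the ester group. The labelled step is `[CH3:4][OH:3].COC(=O)C[N:2]=[CH2:8]>>[CH2:4]=[O:3].COC(=O)C[NH:2][CH3:8]`. As drawn, from left to right, this step is an uncatalysed transfer of two hydrogens from an alcohol to an imine.

Which bonds must change? H4-C8 and H3-N2 form, while H4-C4 and O3-H3 break. C4-O3 rises to a double bond and C8-N2 drops to a single bond.

The forecaster reasoned that H3 would leave O3 as a proton toward the lone pair on N2. It expected H4 to leave C4 as a hydride, and it judged C4 a poor donor of hydride, mistaking it for an unactivated carbon when in fact the attached O3 activates it. The forecaster thought that the change at H3-N2 would therefore run ahead of the change at H4-C4. One would then expect a path that runs in two stages. The forecaster concluded that the transition state should lie late because the transfer of H4 would be the hard event. It reasoned that an uncatalysed neutral step breaking a strong carbon-hydrogen bond at what it mistook for an unactivated carbon should have a high barrier.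

Terms come first: barriers are counted from the complex of the two partners; unless something else is named they are given in electronic energy, in the gas phase, at B3LYP-D3(BJ)/def2-SVP. Bond orders are Wiberg bond orders in the IAO basis.

What do the distances from H3 to N2 and from H4 to C8 say at the first point to check? At 26% of the stretch of the path in which the bonds change the electronic energy at B3LYP-D3(BJ)/def2-SVP in the gas phase is 18.2 kcal/mol above the complex of the two partners, with H4-C8 at 1.72 Å (bond order 0.11), H3-N2 at 1.48 Å (0.22), H4-C4 at 1.12 Å (0.84), O3-H3 at 1.01 Å (0.66).

Where, then, does the transition state lie? The transition state lies at 46% of the stretch of the path in which the bonds change. The blind forecast that the transition state would be late does not hold: judged by how far the bond changes have come, the transition state is central.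

Is H4-C4 level with H4-C8 at that saddle? H4-C4 and H4-C8 are about equally far along at the transition state. And what does H3-N2 show against H4-C4 there? H3-N2 is further along than H4-C4 at the transition state. The blind forecast that H3-N2 would change before H4-C4 along the path has the numbers leaning in its favour: they put H3-N2 ahead at the transition state, though not by enough on every measure for a firm call.

How high is that saddle? The calculation gives a barrier in electronic energy above the complex of the two partners at B3LYP-D3(BJ)/def2-SVP in the gas phase that comes to 28.9 kcal/mol. Beside it stands a barrier in electronic energy above the complex of the two partners at ωB97M-V/def2-TZVP//B3LYP-D3(BJ)/def2-SVP in the gas phase that comes to 35.9 kcal/mol. The blind forecast of 38.0 kcal/mol for the barrier in electronic energy above the complex of the two partners at B3LYP-D3(BJ)/def2-SVP in the gas phase lies 9.1 kcal/mol over the calculated value.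

Past the saddle, does C8 really hold H4, and does N2 really hold H3? At 75% of the stretch of the path in which the bonds change the electronic energy at B3LYP-D3(BJ)/def2-SVP in the gas phase is 12.8 kcal/mol above the complex of the two partners, with H4-C8 at 1.14 Å (bond order 0.80), H3-N2 at 1.02 Å (0.81), H4-C4 at 1.68 Å (0.14), O3-H3 at 1.65 Å (0.09). The point at 75% of that stretch is not the path's end: its energy stands 13.4 kcal/mol above the minimum at the product end of the path. Next stands a reaction energy of -0.6 kcal/mol in electronic energy between the minima at the two ends of the path at B3LYP-D3(BJ)/def2-SVP in the gas phase. The blind forecast that the path would run in two stages does not hold: the path has a single stage.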